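Which groups sit on the reacting atoms? In `[CH:4]#[C:2]B(OC)OC`, C2 and C4 are the two ends of a triple bond. C2 carries a boron atom with two methoxy groups, and C4 carries one hydrogen. In `[N-:5]=[N+:6]=[O:1]`, the chain of three atoms runs N5, N6, O1 and has no substituent: N5 bears the negative formal charge, N6 the positive one, and O1 stands at the other end.

What does the step join? The two molecules meet in `[N-:5]=[N+:6]=[O:1].COB(OC)[C:2]#[CH:4]>>COB(OC)[c:2]1[n:5][n:6][o:1][cH:4]1`.

The step drawn here, read from left to right, is a 1,3-dipolar cycloaddition of nitrous oxide to an alkyne.

Which new bonds link the two molecules? Two bonds form, each joining one end of the chain to one end of the triple bond. O1-C4 closes on the carbon that holds the hydrogen, and N5-C2 closes on the carbon that holds boron.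

What is new in the product? `COB(OC)[c:2]1[cH:4][o:1][n:6][n:5]1` has a five-membered ring with no formal charges. C2 now bears the boron group and N5, and C4 bears the hydrogen and O1.

The geometries come from B3LYP-D3(BJ)/def2-SVP; the barriers, electronic energies in the gas phase, count from the separated molecules.

From B3LYP-D3(BJ)/def2-SVP to B3LYP-D3(BJ)/def2-TZVP this step's barrier goes from 22.1 kcal/mol to 25.3 kcal/mol: by +3.2 kcal/mol. The median move among 119 steps of its class computed alike is +3.2 kcal/mol; eight of ten are found in the span from +2.9 kcal/mol to +3.5 kcal/mol: this step lies inside that span. For a next step of this class computed alike, add the class's median to its barrier at B3LYP-D3(BJ)/def2-SVP and allow 0.3 kcal/mol either way for the barrier at B3LYP-D3(BJ)/def2-TZVP: of the steps counted, eight of ten or more bear that out. The bare distance between this step's two barriers is 3.2 kcal/mol; the median puts the sum at 25.3 kcal/mol, a distance of 0.0 kcal/mol: within the allowance. This step is one of the 119 steps counted.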